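I start with what is drawn. The reactant is `C/[CH:6]=[C:3](/C)[CH:7]=[C:4](N)N`. Four carbons carry the action: C6, C3, C7 and C4, joined in that sequence. C6 holds a methyl group and a hydrogen. C3 holds a methyl group as well. C7 has only a hydrogen. C4 bears two amino groups. The product is `C[C@H:6]1[C:4](N)(N)[CH:7]=[C:3]1C`.

Now the bonds. C4-C6 forms, so the open chain closes to a ring of four atoms. C4-C7 drops to a single bond. C3-C7 rises to a double bond. C3-C6 drops to a single bond. C6 ends up as a stereocentre with its methyl group. C4 ends up saturated, still with both amino groups.

What would one expect from this alone? The forecaster reasoned that a four-electron closure of this kind would go through a single transition state with no intermediate. It reasoned that the two termini would rotate in the same sense. The forecaster thought the closure should be uphill, since a small ring is made. It reasoned that the amino groups would be conjugated with the double bond at C4 in the open chain, and that this conjugation would be lost in the ring. From an uphill step the forecaster inferred that the transition state would sit toward the product side. On the height, the forecaster argued that the same amino groups would weaken the new bond in the ring and ease the reverse opening. It thought the forward barrier would be the opening barrier plus the uphill reaction energy.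

Now I walk the path. I need conventions before any number. For the energies, what follows is electronic energy at B3LYP-D3(BJ)/def2-SVP in the gas phase wherever nothing else is named, with each barrier counted from the minimum at the reactant end of the path. For the bonds, bond orders are Wiberg bond orders in the IAO basis and charges are IAO charges.

I watch the gap between the two termini, at the start of the stretch. The calculation gives this much: 5% into the stretch of the path in which the bonds change, the electronic energy at B3LYP-D3(BJ)/def2-SVP in the gas phase stands at 33.4 kcal/mol above the minimum at the reactant end of the path; C4-C6 is 2.63 Å long (bond order 0.11).

Next I want the top. Where does it lie? By the calculation, the transition state comes at 50% of the stretch of the path in which the bonds change. On that question of position, the blind forecast that the transition state would be late does not hold: judged by how far the bond changes have come, the transition state is central.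

How high is the top? The calculation gives a 46.7 kcal/mol barrier in electronic energy above the minimum at the reactant end of the path at B3LYP-D3(BJ)/def2-SVP in the gas phase. On the same geometries the second level gives a 48.1 kcal/mol barrier in electronic energy above the minimum at the reactant end of the path at ωB97M-V/def2-TZVP//B3LYP-D3(BJ)/def2-SVP in the gas phase. On the height, the blind forecast of 38.0 kcal/mol for the barrier in electronic energy above the minimum at the reactant end of the path at B3LYP-D3(BJ)/def2-SVP in the gas phase came out 8.7 kcal/mol too low.

I go on to the product end and look at the same pair of atoms again. In the calculation, 96% into the stretch of the path in which the bonds change, the electronic energy at B3LYP-D3(BJ)/def2-SVP in the gas phase stands at 28.6 kcal/mol above the minimum at the reactant end of the path; C4-C6 is 1.72 Å long (bond order 0.85).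

One question is left: does the path pause anywhere between these points? On the shape of the path, the blind forecast that the path would run in one stage holds: the path runs in one stage.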